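`C=CC[N+:4](=[CH2:3])[O-:7].COC[C:1]#[CH:9]>>C=CC[N:4]1[CH2:3][CH:9]=[C:1](COC)[O:7]1`

`C=CC[N+:4](=[CH2:3])[O-:7].C[C:1]#[CH:9]>>C=CC[N:4]1[CH2:3][CH:9]=[C:1](C)[O:7]1`

The two reactions shown share their class: either one, taken from left to right as drawn, is a 1,3-dipolar cycloaddition of a nitrone to an alkyne.

The methoxymethyl member and the methyl member share one nitrone on the left-hand side, `C=CC[N+:4](=[CH2:3])[O-:7]`. Its C3 is a methylene end doubly bonded to N4; N4 has a positive formal charge and is singly bonded to O7, which has a negative one. Beside it stands a terminal alkyne, with C9 as the end carbon, bearing hydrogen, and C1 as the inner carbon. The right-hand side of each reaction is one neutral molecule with a ring of five atoms, in the sequence N4, C3, C9, C1, O7. Two bonds form, C3-C9 and O7-C1. No link between two atoms is gone: C3-N4 drops to a single bond, and C9-C1, triple on the left-hand side, is a double bond in the ring. The formal charges on N4 and O7 are gone. The one group that is changed sits on C1: methoxymethyl in the methoxymethyl member, methyl in the methyl member. C1 is an atom whose bonds change, and the group is attached directly to it on both sides, outside the ring on the right-hand side. The ether oxygen of the methoxymethyl group is separated from C1 by one carbon.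

Which member has the lower, that is the more negative, reaction energy is said only for differences above 1.0 kcal/mol; the structures of reactants and products were optimised once, at B3LYP-D3(BJ)/def2-SVP, and both levels use them; both reaction energies are defined alike: the difference between the separate, relaxed molecules of the two sides, with the left-hand side subtracted; only the level changes; the reaction energies stay electronic and in the gas phase.

Taken at B3LYP-D3(BJ)/def2-SVP, the reaction energy is -53.0 kcal/mol in the methoxymethyl member's case and -51.6 kcal/mol in the methyl member's; the difference comes to 1.4 kcal/mol, and the lower value belongs to the methoxymethyl member.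

The reaction energies at B3LYP-D3(BJ)/def2-TZVP are -45.3 kcal/mol (the methoxymethyl member) and -44.7 kcal/mol (the methyl member); with a difference of 0.6 kcal/mol no lower member is named.

The difference, the methyl member's reaction energy less the methoxymethyl member's, is what a formal exchange would cost or give: the methyl member's reaction forwards together with the methoxymethyl member's backwards.

Between B3LYP-D3(BJ)/def2-SVP and B3LYP-D3(BJ)/def2-TZVP the shifts in reaction energy are +7.7 kcal/mol for the methoxymethyl member, +6.9 kcal/mol for the methyl member: the difference goes from +1.4 kcal/mol to +0.6 kcal/mol, a change of 0.8 kcal/mol.

Within the class (301 counted pairs from 307 reactions), one reaction energy shifts by 7.6 kcal/mol and a pair's difference by 0.6 kcal/mol (median sizes); in eight pairs out of ten the difference changes by 1.0 kcal/mol at most; of 193 pairs with a lower member at B3LYP-D3(BJ)/def2-SVP, that member is still the lower at B3LYP-D3(BJ)/def2-TZVP in 177, the other one in none, and the call is too close in 16; that count includes this pair.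

In the case of one more pair from this class, take the difference at B3LYP-D3(BJ)/def2-TZVP to be its value at B3LYP-D3(BJ)/def2-SVP: within 1.0 kcal/mol of that value eight times out of ten; in 177 of the 193 ranked pairs the lower member stays the same; for a single reaction energy the median shift is 7.6 kcal/mol, two times the difference's 0.6 kcal/mol or more; agreement between the two settings is counted; the accuracy of either level is a separate matter.

Carried over unchanged, this pair's difference would be off by 0.8 kcal/mol, within the 1.0 kcal/mol allowed; the methoxymethyl member lies lower at B3LYP-D3(BJ)/def2-SVP, while at B3LYP-D3(BJ)/def2-TZVP no lower member can be named.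

How often such an estimate holds was counted on some computed cases of the class; for further cases it may hold less often.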